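`ClC=[C:4]=[O:9].CC(C)[CH:6]=[C:7]=O`

An isopropyl group and a hydrogen sit on C6, which is double-bonded to C7; C4 is double-bonded to O9 and to a carbon that bears a chlorine and a hydrogen. The reaction as drawn is `ClC=[C:4]=[O:9].CC(C)[CH:6]=[C:7]=O>>CC(C)[C@@H:6]1/[C:4](=C\Cl)[O:9][C:7]1=O`.

As drawn, from left to right, this step is a [2+2] cycloaddition of two ketenes to a 4-alkylidene beta-lactone (the diketene type).

Which molecules meet on the left? One is chloroketene, with C4 as its central carbon and O9 as its oxygen. The other is isopropylketene, with C7 as its central carbon and C6 as its substituted end.

What stands on the right? One molecule, a lactone. Its ring has four atoms. In that ring, O9 lies between C4 and C7, and C6 closes the other side. C7 carries a carbonyl oxygen, and C4 carries the chlorine-bearing carbon by a double bond outside the ring.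

Which bonds are new? Two bonds form: C6-C4 joins the substituted end of one ketene to the central carbon of the other, and C7-O9 joins the central carbon of that same isopropylketene to the oxygen of chloroketene.

What has gone from the left side? C6-C7 drops to a single bond. C4-O9 drops to a single bond.

What does the drawing add at C6? In the product, it is a stereocentre with a defined configuration, bearing the isopropyl group and the hydrogen.

The geometries come from B3LYP-D3(BJ)/def2-SVP and stay the same at both levels; the energies are electronic, in the gas phase; each reaction energy is taken between the separate, relaxed molecules of the two sides.

For this step the calculation gives a reaction energy of -38.1 kcal/mol at B3LYP-D3(BJ)/def2-SVP and of -31.1 kcal/mol at B3LYP-D3(BJ)/def2-TZVP: the reaction energy shifts by +7.0 kcal/mol.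

In this class, with 134 steps counted, the shift has a median of +6.4 kcal/mol, eight of ten from +5.9 kcal/mol to +7.2 kcal/mol; this step, not one of those counted, lies inside that span.

With a further step of this class in hand, the class's rule gives its reaction energy at B3LYP-D3(BJ)/def2-TZVP as the one at B3LYP-D3(BJ)/def2-SVP plus 6.4 kcal/mol, usually to within 0.8 kcal/mol, as far as that span reaches from the median; that margin is on the change of level alone.

For this step the rule yields -38.1 kcal/mol plus 6.4 kcal/mol, that is -31.7 kcal/mol; at B3LYP-D3(BJ)/def2-TZVP the calculation gives -31.1 kcal/mol; 0.6 kcal/mol apart, inside the margin.

How often such an estimate holds was counted on some computed cases of the class; for further cases it may hold less often.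

With the geometries unchanged, a better level, ωB97M-V/def2-TZVP, gives this step a reaction energy of -37.8 kcal/mol.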